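`C(CN([C@@H]1C[C@@H:7]([N:4]([CH2:1]1)[C:6](=[O:3])[c:2]1[cH:5]cccc1)C(Oc1c(cccc1)C(O)=O)=O)C)(=O)O`

Next to the moving bond, C6 holds the carbonyl oxygen O3 and a phenyl ring through C2, while N4 holds C1 and C7 of a pyrrolidine ring. C7 also carries an ester whose oxygen leads to a benzene ring with a carboxylic acid beside it, and the ring carbon after C1 bears a tertiary amine with a methyl group and an acetic acid arm. Here is the molecule: `C(CN([C@@H]1C[C@@H:7]([N:4]([CH2:1]1)[C:6](=[O:3])[c:2]1[cH:5]cccc1)C(Oc1c(cccc1)C(O)=O)=O)C)(=O)O` The part that moves is C6-N4. The step is a rotation about the carbon-nitrogen bond in a tertiary amide. The labels in these notes follow the drawing throughout. OrbMol v2 (a neural network potential) provided both geometries and energies.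

The forecaster was given a note on the starting form, the drawing and the kind of step, and no number at all. It read C6-N4 as an amide link whose partial double-bond character came from overlap between the nitrogen lone pair and the carbonyl, overlap that turning broke, and it took N4, sitting in a ring and carrying alkyl-type carbons, as a sign of a solid barrier. It then trimmed that barrier: the phenyl ring on C6 competed for the carbonyl through conjugation and already sat twisted out of the amide plane by crowding against the ring, and the gas phase offered no surroundings to stabilise the polar planar amide. It allowed a little extra for the bulky ester at C7 having to pass the phenyl ring. For the end state it reasoned that O3 beside C7 put phenyl beside the less hindered C1, relieving the clash with the ester branch and permitting a weak attraction between O3 and the ester carbonyl, whereas the start kept phenyl next to the substituted C7. Hydrogen bonds from the acid groups to O3 seemed open to either form, and it leaned towards the end lying slightly lower. At the saddle it pictured the nitrogen pyramidalising and losing its donation, which stretched C6-N4.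

Now the calculation, energies first. Counting starts at the starting minimum, with gas-phase electronic energy. The calculation returns a saddle point 14.5 kcal/mol above the start and 10.6 kcal/mol for the reverse step. The barrier rests on a single starting conformer. For the barrier the guess, 14.5 kcal/mol, equals what was computed. The step ends 3.9 kcal/mol above its start. On the end minus the start the forecaster gave -1.0 kcal/mol, which is 4.9 kcal/mol too low.

Geometry next, angles before bonds. The side of O3 is held by C1 at the outset and by C7 at the finish. The dihedral angle O3-C6-N4-C7 goes from about -160° through 60° at the top to about 0°. At the outset the dihedral angle O3-C6-N4-C1 is about 0°, at the top -63°, at the finish about -155°. At the top C1 and C7 straddle the carbonyl plane and lean toward O3.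

Bond lengths now. C6-N4 comes to 1.44 Å at the top, against 1.36 Å at the outset and 1.37 Å at the finish. For the axis at the transition state the guess, 1.44 Å, equals what was computed. The angle sum at N4 goes from 358° at the outset to about 335° at the top and to 356° at the finish. C6-O3 reads 1.21 Å at the top, against 1.22 Å at the outset and 1.22 Å at the finish. At the top C6-C2 measures 1.49 Å; it is 1.50 Å at the outset and 1.50 Å at the finish. OrbMol v2 approximates ωB97M-V in def2-TZVPD. C6-C2 turns as well on the way. The tilt about C6-C2, counted from flat, is about 50° at the outset, about 0° at the top and about 55° at the finish. Only one of the two ways over the top was followed.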